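The bonds at stake in `O=[N+]([O-])c1ccc(S[C:3]([O:1][CH2:9][CH:6]=[CH2:5])=[S:8])cc1>>O=[N+]([O-])c1ccc(S[C:3](=[O:1])[S:8][CH2:5][CH:6]=[CH2:9])cc1` are S8-C5, which has to be made, and O1-C9, which has to be broken. The step drawn here, read from left to right, is a concerted [3,3] rearrangement of an O-allylic thiono compound to the S-allylic thiolo compound. The reactant, `[CH2:5]=[CH:6][CH2:9][O:1][C:3](=[S:8])Sc1ccc([N+](=O)[O-])cc1`, is a dithiocarbonate in which the carbon C3 carries three heteroatoms: O1, the doubly bonded S8, and a further sulfur atom. That further sulfur joins C3 to a benzene ring, and this ring bears a nitro group in the para position to the sulfur. O1 carries the allyl group. Within that group, C9 is the methylene carbon bonded to O1, C6 is a carbon with one hydrogen, and C5 is the methylene end of the double bond C6-C5. The atoms S8, C3, O1, C9, C6 and C5 make up a chain, and its two ends, S8 and C5, are the atoms of the new bond. At the saddle point the reacting atoms form a ring of six atoms, and that ring is a boat. In the product, `[CH2:9]=[CH:6][CH2:5][S:8][C:3](=[O:1])Sc1ccc([N+](=O)[O-])cc1`, the allyl group stands on S8 through C5, and O1 is the carbonyl oxygen on C3, which now bears two sulfur atoms beside it. C3-O1 rises to a double bond and S8-C3 drops to a single bond. C9-C6 rises to a double bond and C6-C5 drops to a single bond, which makes C9 the new methylene end of the allyl group. The two barriers told here count from the reactant at its lowest located minimum; in this class one molecule passes through the saddle point; all at B3LYP-D3(BJ)/def2-SVP, geometries and harmonic frequencies too, as an ideal gas at 298.15 K and 1 atm. A free energy of activation holds more than the electronic barrier: the changes in zero-point energy and thermal enthalpy, and the entropy change times minus the temperature. For this step the calculation gives 24.4 kcal/mol in electronic energy and 23.9 kcal/mol in free energy: its correction is -0.5 kcal/mol. Counted over 236 of the class's steps, the correction has a median of -0.9 kcal/mol; the middle four fifths reach from -1.6 kcal/mol to -0.1 kcal/mol; the step told here lies inside that range. With only the electronic barrier of a further step in hand: take off 0.9 kcal/mol, keep 0.8 kcal/mol as margin; at least four of five counted steps lay inside. Tried on this step: 24.4 kcal/mol with 0.9 kcal/mol taken off comes to 23.5 kcal/mol; the calculation gives 23.9 kcal/mol: 0.4 kcal/mol off, inside the margin.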